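I start from the drawing: `CC[C:5]#[CH:1].C1CO[BH:2]O1>>CC[C:5](=[CH2:1])[B:2]1OCCO1`. Two bonds have to form, C5-B2 and C1-H2. One has to break, B2-H2. H2 moves from boron onto C1, the terminal alkyne carbon. B2 joins C5, the carbon that carries the ethyl group. B2 stands in a five-membered ring with two oxygens and two carbons, and that ring is drawn alike on both sides. C5-C1 is drawn triple on the left and double on the right.

As drawn, from left to right, this step is a hydroboration of an alkyne by a free monomeric borane, boron and hydrogen adding to one side over four centres.

Now I ask my questions. How high is the saddle point for these changes? What is the reaction energy? How far does each number differ from level to level? I fix my structures now: the saddle point and the minima on both sides were optimised at B3LYP-D3(BJ)/def2-SVP in gas phase. Energies are given in electronic energy at B3LYP-D3(BJ)/def2-SVP in the gas phase and a barrier is counted from the separated molecules, unless something else is named.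

I begin with the level that found the structures. The calculation gives a 30.9 kcal/mol barrier in electronic energy above the separated molecules at B3LYP-D3(BJ)/def2-SVP in the gas phase. For the two sides of the step I write down a -51.0 kcal/mol reaction energy in electronic energy between the separate, relaxed molecules of the two sides at B3LYP-D3(BJ)/def2-SVP in the gas phase.

I keep those structures and take the other levels one by one, as single points. What is the barrier at the next one? It comes to a 36.2 kcal/mol barrier in electronic energy above the separated molecules at B3LYP/def2-SVP//B3LYP-D3(BJ)/def2-SVP in the gas phase. The two sides stand at a -46.0 kcal/mol reaction energy in electronic energy between the separate, relaxed molecules of the two sides at B3LYP/def2-SVP//B3LYP-D3(BJ)/def2-SVP in the gas phase. In electronic energy in the gas phase, the change from B3LYP-D3(BJ)/def2-SVP to B3LYP/def2-SVP//B3LYP-D3(BJ)/def2-SVP raises the barrier, counted from the separated molecules, by 5.3 kcal/mol.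

I move on. Here the step has a 29.2 kcal/mol barrier in electronic energy above the separated molecules at ωB97X-D/def2-SVP//B3LYP-D3(BJ)/def2-SVP in the gas phase. The two sides now give a -52.5 kcal/mol reaction energy in electronic energy between the separate, relaxed molecules of the two sides at ωB97X-D/def2-SVP//B3LYP-D3(BJ)/def2-SVP in the gas phase. In electronic energy in the gas phase, the change from B3LYP-D3(BJ)/def2-SVP to ωB97X-D/def2-SVP//B3LYP-D3(BJ)/def2-SVP lowers the barrier, counted from the separated molecules, by 1.7 kcal/mol.

Last, I note a 31.8 kcal/mol barrier in electronic energy above the separated molecules at M06-2X/6-31G(d)//B3LYP-D3(BJ)/def2-SVP in the gas phase. Between the two sides I note a -49.6 kcal/mol reaction energy in electronic energy between the separate, relaxed molecules of the two sides at M06-2X/6-31G(d)//B3LYP-D3(BJ)/def2-SVP in the gas phase. In electronic energy in the gas phase, the change from B3LYP-D3(BJ)/def2-SVP to M06-2X/6-31G(d)//B3LYP-D3(BJ)/def2-SVP moves the barrier, counted from the separated molecules, by 0.9 kcal/mol: the two values count as about the same.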